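Start with what sits on the reacting atoms, as drawn here: `C[CH:4]([CH3:2])[CH3:7].CC(C)[CH:5]=[O:6]>>C[CH:4]=[CH2:7].CC(C)[CH:5]([OH:6])[CH3:2]`. A carbon-carbon bond forms, a hydrogen-oxygen bond forms, a carbon-carbon bond breaks, a carbon-hydrogen bond breaks, a carbon-carbon single bond becomes a double bond and a carbon-oxygen double bond becomes a single bond: this step and the other members of its class, steps that start from two molecules, taken from a public data set and computed anew, share this pattern of bonds. In the steps of one class the same bonds change and the same ones share an atom; the members have at most 10 non-hydrogen atoms.

What are the two molecules? On the left stands isobutane. Its central carbon, C4, bears one hydrogen and three methyl groups: C2, C7 and a third that carries no label. H7 is one of the three hydrogens on C7. The partner is isobutyraldehyde, where C5 is the carbonyl carbon, with one hydrogen and an isopropyl group on it, and O6 is the carbonyl oxygen.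

Which bonds change, then? You can pair them up. C4-C2 breaks and C5-C2 forms, which hands the methyl group C2 from isobutane to the carbonyl carbon. C7-H7 breaks and O6-H7 forms, which hands H7 to the oxygen. C4-C7 rises to a double bond, and C5-O6 drops to a single bond. At the saddle point the reacting atoms form a ring of six atoms.

What comes out? You get propene, with C7 as its methylene end and a methyl group on C4, and a secondary alcohol, whose C5 now bears the methyl group C2 and the hydroxyl oxygen O6.

Measured from the separated molecules, the two barriers share one level, B3LYP-D3(BJ)/def2-SVP in the gas phase, which also gave geometries and harmonic frequencies; in this class two molecules meet at the saddle point. To the electronic barrier is added the change in zero-point energy, the energy that a molecule's vibrations keep even at absolute zero. For this step the calculation gives 91.0 kcal/mol in electronic energy and 88.3 kcal/mol with zero-point energy: its correction is -2.7 kcal/mol. Counted over 48 of the class's steps, the correction has a median of -2.1 kcal/mol; the middle four fifths reach from -3.6 kcal/mol to -0.9 kcal/mol; the step told here lies inside that range. With 2.1 kcal/mol taken off, the electronic barrier met the barrier with zero-point energy within 1.5 kcal/mol in at least four of five counted steps; the same serves for a further step of the class. 91.0 kcal/mol less 2.1 kcal/mol leaves 88.9 kcal/mol; computed: 88.3 kcal/mol; the gap, 0.6 kcal/mol, lies inside the margin.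

How often such an estimate holds was counted on some computed cases of the class; for further cases it may hold less often.

For steps of this kind the more reliable ωB97M-V/def2-TZVP puts the electronic barrier about 9 kcal/mol higher than B3LYP-D3(BJ)/def2-SVP does, which would make it about 100 kcal/mol for this step.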